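What bonds have to be made and broken in `Clc1ccc(S[C:5]([O:8][CH2:3][CH:1]=[CH2:2])=[S:9])cc1>>Clc1ccc(S[C:5](=[O:8])[S:9][CH2:2][CH:1]=[CH2:3])cc1`?

S9-C2 has to be made, and O8-C3 has to be broken. As drawn, from left to right, this step is a [3,3] rearrangement of an O-allylic thiono compound to the S-allylic thiolo compound, drawn as one step.

Look at the left side. It is a dithiocarbonate, and its central carbon is C5. This carbon has a double bond to S9, a single bond to O8 and a single bond to a second sulfur. That second sulfur bears a benzene ring with a chlorine para to it. O8 carries the allyl chain, which is attached through C3. C1 is the middle carbon of that chain, and C2 is its terminal methylene, joined to C1 by the double bond. The chain has no substituent beyond hydrogen: C3 and C2 each carry two hydrogens, and C1 carries one.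

The right side is an isomer of this molecule. C5 is a carbonyl carbon between two sulfurs, and S9 holds the allyl chain through C2. At C5, S9-C5 drops to a single bond and C5-O8 rises to a double bond. In the chain, C1-C2 drops to a single bond and C3-C1 rises to a double bond, with C3 as the terminal methylene on this side.

The comparison is of electronic energies in the gas phase; a reaction energy is the difference between the reactant and the product, each at its lowest located minimum; the geometries come from B3LYP-D3(BJ)/def2-SVP and stay the same at both levels. From M06-2X/def2-TZVP to ωB97M-V/def2-TZVP this step's reaction energy goes from -12.2 kcal/mol to -13.6 kcal/mol: the reaction energy shifts by -1.4 kcal/mol. Among the 344 steps counted for this class, shifts run from -1.8 kcal/mol to -1.1 kcal/mol in eight cases of ten, with a median of -1.4 kcal/mol; this step, one of those counted, lies inside that span. For a further step in this class, the reaction energy at ωB97M-V/def2-TZVP is estimated as the one at M06-2X/def2-TZVP less 1.4 kcal/mol, usually to within 0.4 kcal/mol, as far as that span reaches from the median; it is the shift's spread that the margin measures: how near either level comes to the true value is another matter. Worked on this step, -12.2 kcal/mol less 1.4 kcal/mol makes -13.6 kcal/mol: the value at ωB97M-V/def2-TZVP, to the tenth.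

How often such an estimate holds was counted on some computed cases of the class; for further cases it may hold less often.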